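`Fc1cc(F)cc([C:8]2=[CH:5][C@@H:6]3O[C@H:3]2[CH:1]=[CH:4]3)c1>>Fc1cc(F)cc([C:8]#[CH:5])c1.o1[cH:6][cH:4][cH:1][cH:3]1`

`COC(=O)C[C:8]1=[CH:5][C@@H:6]2O[C@H:3]1[CH:1]=[CH:4]2>>COC(=O)C[C:8]#[CH:5].o1[cH:6][cH:4][cH:1][cH:3]1`

Taken from left to right as drawn, the one reaction is a retro-Diels-Alder loss of an alkyne from a 7-oxanorbornadiene to a furan and so is the other.

Same in both the 3,5-difluorophenyl member and the (methoxycarbonyl)methyl member: the left-hand side is one bicyclic molecule, and the right-hand side is two separate molecules, furan and an alkyne. In the bicycle, the bridgeheads C3 and C6 are joined three ways: through the oxygen, through the C1-C4 double bond, and through the C8-C5 double bond. On the right, the oxygen, C3, C1, C4 and C6 make up the furan, and C8 and C5 make up the alkyne.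

Bond changes, told once for both: C6-C5 breaks and C3-C8 breaks, and that is what cuts the left-hand molecule in two. C6-C4 rises to a double bond, and so does C1-C3. C4-C1 drops to a single bond. C8-C5 rises to a triple bond.

The one changed group sits on C8. The 3,5-difluorophenyl member has its 3,5-difluorophenyl ring there, bonded through a ring carbon; the (methoxycarbonyl)methyl member has its (methoxycarbonyl)methyl group there, bonded through the methylene carbon. So on both sides the group stands directly on an atom whose bonds change: on the left on C8 of the bicycle, bonded to C3 and C5; on the right on C8 of the alkyne. The fluorines and the ester unit lie further off.

The four numbers rest on the structures optimised in the gas phase; right-hand side less left-hand side, taken between the separate, relaxed molecules of the two sides: that is either member's reaction energy; the four reaction energies are electronic energies, computed at B3LYP-D3(BJ)/def2-SVP; a difference of 1.0 kcal/mol or less is too close to call; above that, the lower reaction energy is the more negative or less positive one.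

In the gas phase the reaction energy of the 3,5-difluorophenyl member is 13.0 kcal/mol and that of the (methoxycarbonyl)methyl member 14.5 kcal/mol, so that the 3,5-difluorophenyl member lies 1.5 kcal/mol lower.

The 3,5-difluorophenyl member's reaction energy in a conductor-like polarizable continuum model of toluene amounts to 13.1 kcal/mol, the (methoxycarbonyl)methyl member's to 13.3 kcal/mol: too close to call, the difference being 0.2 kcal/mol.

The difference, the (methoxycarbonyl)methyl member's reaction energy less the 3,5-difluorophenyl member's, is what a formal exchange would cost or give: the (methoxycarbonyl)methyl member's reaction forwards together with the 3,5-difluorophenyl member's backwards.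

Putting the conductor-like model of toluene in place of the gas phase shifts the 3,5-difluorophenyl member's reaction energy by +0.1 kcal/mol and the (methoxycarbonyl)methyl member's by -1.2 kcal/mol; the difference reads +1.5 kcal/mol in the gas phase and +0.2 kcal/mol in the conductor-like model of toluene and so changes by 1.3 kcal/mol.

Within the class (202 counted pairs from 157 reactions), by size, reaction energies shift by 0.6 kcal/mol in the median and differences change by 0.2 kcal/mol; eight in ten differences change by no more than 0.4 kcal/mol; for the 108 pairs that can be ranked in the gas phase, the ranking in the conductor-like model of toluene is the same in 101, reversed in none and too close to call in 7; this pair is part of that count.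

Given a further pair from this class, carry the difference in the gas phase over unchanged; eight times out of ten the difference in the conductor-like model of toluene lies within 0.4 kcal/mol of that; in 101 of the 108 ranked pairs the lower member stays the same; one reaction energy alone shifts by 0.6 kcal/mol in the median, at least double the 0.2 kcal/mol of a difference; the 0.4 kcal/mol reflects how the differences scatter, not how accurate the continuum model is.

For this pair the rule is off by 1.3 kcal/mol, a miss outside the 0.4 kcal/mol that covers eight pairs in ten; in the gas phase the lower reaction energy belongs to the 3,5-difluorophenyl member; in the conductor-like model of toluene the call is too close.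

How often such an estimate holds was counted on some computed cases of the class; for further cases it may hold less often.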